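The first thing the forecaster saw was this: `[CH:9]#[N+:8][CH2-:7].CCC[C:3]#[C:6]C>>CCC[C:3]1=[C:6](C)[CH2:7][N:8]=[CH:9]1`. The forecaster thought of a linear dipole that would add across a triple bond. The step drawn here, read from left to right, is a 1,3-dipolar cycloaddition of a nitrile ylide to an alkyne. Partner A is `[CH:9]#[N+:8][CH2-:7]`, which bears C7, N8 and C9, and partner B is `C[C:6]#[C:3]CCC`, which bears C3 and C6.

I read the drawing atom by atom and commit to each line. C7 is a methylene end with a formal negative charge. N8 carries the formal positive charge. C9 bears one hydrogen and is joined to N8 by a triple bond. On the other molecule, C3 bears a propyl group and C6 bears a methyl group. Two bonds must form: C9-C3 and C7-C6. C3-C6 is a triple bond on the left and a double bond on the right. On the right, N8 is joined to C9 by a double bond, and C7 sits in the ring as a methylene carbon. The product holds a five-membered ring. That is all the drawing gives me, so I go back to the forecaster's reasoning.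

The forecaster reasoned that C7 was the nucleophilic end of a very reactive dipole, probably mistakenly, since in this nitrile ylide that end is usually taken to be C9. It argued that the alkyl groups on the alkyne should slow that attack slightly. From there the forecaster judged what the barrier should be. The forecaster assumed that the dipole had to bend at N8 before C9 could engage. It expected the C7-C6 distance to be the shorter one at the saddle point, and it expected C9-C3 to lag behind. The forecaster reasoned that two strong sigma bonds should make the step strongly exothermic. It concluded that the transition state should be early, with both new bonds still long.

Now I open the calculation. Its saddle point has a single imaginary frequency of 402i cm-1. That is the structure I want, and I take its bonds one at a time. I start with the propyl-bearing carbon and its new partner. The optimised structure has C9-C3 measuring 2.44 Å at the transition state. The forecast of 2.55 Å for C9-C3 is 0.11 Å longer than the calculated value and counts as a hit. Now the methyl-bearing carbon. The same structure has C7-C6 measuring 2.44 Å. The forecast of 2.25 Å for C7-C6 is 0.19 Å shorter than the calculated value. I set the two side by side. C9-C3 at the transition state, 2.44 Å, and C7-C6, 2.44 Å, are about the same. The guess that C7-C6 would be the shorter of the two does not hold. Where do they end up? The closed ring has C9-C3 measuring 1.48 Å at the product end of the path and C7-C6 measuring 1.51 Å.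

I need a scale for the next question. Bond orders are Wiberg bond orders in the IAO basis and charges are IAO charges, at B3LYP-D3(BJ)/def2-SVP. How far has each new bond come? I read a C9-C3 bond order of 0.21 at the transition state, beside a C7-C6 bond order of 0.22. C9-C3 has covered 20% of the way to its product bond order, and C7-C6 has covered 21% of the way to its product bond order. On average the two forming bonds stand at 20% of their change in bond order. The blind forecast that the transition state would be early holds: this is an early transition state.

The old bonds get the same look. The alkyne carbons show a C3-C6 bond order of 2.56 at the transition state. On the dipole side I note an N8-C7 bond order of 1.47. Along the path the bonds change in one stage, and along the path C7-C6 and C9-C3 change together. I also record a synchronicity of 0.96 at the transition state. Charge comes next. Partner A has given up 0.07 e of charge at the transition state, and partner B has taken up 0.07 e of charge at the transition state.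

Now I want energies. Unless something else is named, an energy here is an electronic energy at ωB97M-V/def2-TZVP on geometries from B3LYP-D3(BJ)/def2-SVP in the gas phase, and a barrier is counted from the separated molecules. The overall step comes to a reaction energy of -93.2 kcal/mol in electronic energy between the separate, relaxed molecules of the two sides at ωB97M-V/def2-TZVP//B3LYP-D3(BJ)/def2-SVP in the gas phase. I put that aside and ask what the climb costs. Each partner has to change shape to reach the saddle point. The electronic distortion energy of partner B at B3LYP-D3(BJ)/def2-SVP in the gas phase, 8.9 kcal/mol, is smaller than that of partner A, 11.4 kcal/mol. The 11.4 kcal/mol of electronic energy to distort partner A, the 8.9 kcal/mol of electronic energy to distort partner B and the electronic interaction energy of -10.2 kcal/mol between them add up to the barrier of 10.1 kcal/mol in electronic energy above the separated molecules at B3LYP-D3(BJ)/def2-SVP in the gas phase. One number is left, and I have been working toward it. The answer is a barrier of 12.3 kcal/mol in electronic energy above the separated molecules at ωB97M-V/def2-TZVP//B3LYP-D3(BJ)/def2-SVP in the gas phase. The blind forecast of 11.0 kcal/mol for the barrier in electronic energy above the separated molecules at ωB97M-V/def2-TZVP//B3LYP-D3(BJ)/def2-SVP in the gas phase lies 1.3 kcal/mol under the calculated value and counts as a hit.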